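`C/[N+:6]([CH2-:3])=[CH:5]\[C:7](C)=O.c1cncc([C:1]#[CH:9])c1>>C[N:6]1[CH2:3][CH:9]=[C:1](c2cccnc2)[C@@H:5]1[C:7](C)=O`

`C=C/[CH:5]=[N+:6](\C)[CH2-:3].c1cncc([C:1]#[CH:9])c1>>C=C[C@H:5]1[N:6](C)[CH2:3][CH:9]=[C:1]1c1cccnc1`

The two reactions shown share their class: either one, taken from left to right as drawn, is a 1,3-dipolar cycloaddition of an azomethine ylide to an alkyne.

The single change between the two structures is the group on C5: the acetyl member carries an acetyl group there, joined through its carbonyl carbon C7, and the vinyl member carries a vinyl group. On the left-hand side of each reaction stand two molecules. One is the azomethine ylide, in which N6 bears a formal positive charge and C3, a methylene end, a formal negative charge, with N6 joined to C5 by a double bond and to C3 by a single bond. The other is the alkyne, the same molecule in the two reactions: C1 and C9 share a triple bond, C1 bears a pyridine ring and C9 a hydrogen. On the right-hand side of each reaction stands one molecule, free of formal charges, with a five-membered ring made up of N6, C3, C9, C1 and C5. Two bonds are present there that the left-hand side lacks: C5-C1 and C3-C9. No pair of atoms joined on the left-hand side is parted on the right-hand side. C1-C9, triple on the left-hand side, is double on the right-hand side, and C5-N6, double on the left-hand side, is single on the right-hand side. The changed group sits directly on C5, an atom of the new bond C5-C1 and of C5-N6. On the right-hand side C5 is a ring atom next to N6 and to C1.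

The same structures, those optimised in the gas phase, are used in both media; two reaction energies within 1.0 kcal/mol of each other are too close to call; otherwise the more negative one is named as the lower; the four reaction energies are electronic energies, computed at B3LYP-D3(BJ)/def2-SVP; one definition serves both members: right-hand side less left-hand side, taken between the separate, relaxed molecules of the two sides.

In the gas phase the acetyl member shows a reaction energy of -72.4 kcal/mol, the vinyl member one of -78.0 kcal/mol; the difference comes to 5.6 kcal/mol, and the lower value belongs to the vinyl member.

In a conductor-like polarizable continuum model of toluene the reaction energy of the acetyl member is -69.8 kcal/mol and that of the vinyl member -75.8 kcal/mol; the difference comes to 6.0 kcal/mol, and the lower value belongs to the vinyl member.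

The difference, the vinyl member's reaction energy less the acetyl member's, is what a formal exchange would cost or give: the vinyl member's reaction forwards together with the acetyl member's backwards.

Between the gas phase and the conductor-like model of toluene the shifts in reaction energy are +2.6 kcal/mol for the acetyl member, +2.2 kcal/mol for the vinyl member; the difference reads -5.6 kcal/mol in the gas phase and -6.0 kcal/mol in the conductor-like model of toluene and so changes by 0.4 kcal/mol.

From 374 reactions of this class 545 pairs were formed and counted: 0.4 kcal/mol is the median size of a difference's change, 2.3 kcal/mol that of a reaction energy's shift; in eight pairs out of ten the change is 0.8 kcal/mol or less; of 468 pairs with a lower member in the gas phase, that member is still the lower in the conductor-like model of toluene in 462, the other one in none, and the call is too close in 6; that count includes this pair.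

On a further pair from this class, the difference in the gas phase serves as the estimate in the conductor-like model of toluene, to within 0.8 kcal/mol eight times out of ten; in 462 of the 468 ranked pairs the lower member stays the same; one reaction energy alone shifts by 2.3 kcal/mol in the median, at least double the 0.4 kcal/mol of a difference; the 0.8 kcal/mol reflects how the differences scatter, not how accurate the continuum model is.

The rule, applied to this pair, misses by 0.4 kcal/mol, within the 0.8 kcal/mol allowed; the ranking is the same both times: the vinyl member lies lower in the gas phase and in the conductor-like model of toluene.

How often such an estimate holds was counted on some computed cases of the class; for further cases it may hold less often.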